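The question: how does the step `C[C:10](C)=[CH:3]Br.Fc1ccc([C:9](=[O:6])[O:2][OH:8])cc1>>C[C:10]1(C)[C@@H:3](Br)[O:8]1.Fc1ccc([C:9]([OH:6])=[O:2])cc1` run, how high is its barrier, and what does its transition state look like?

The forecaster reasoned that the peroxide oxygen O8 would reach C10 and C3 in a single transition state. As drawn, from left to right, this step is an epoxidation of an alkene by a peracid (the Prilezhaev reaction). In the labels of the drawing, partner A is `C[C:10](C)=[CH:3]Br`, which bears C3 and C10, and partner B is `[O:6]=[C:9]([O:2][OH:8])c1ccc(F)cc1`, which bears H8, O2, O6, O8 and C9. C10 carries two methyl groups and C3 carries the bromine. O8 is the terminal peroxide oxygen, bonded to O2 and H8, and C9 bears both O2 and the carbonyl oxygen O6. On the ring of partner B the fluorine stands opposite the peracid group. Three bonds form, namely C10-O8, C3-O8 and H8-O6, and two break, namely O8-H8 and O8-O2. In the drawn product C10-C3 drops to a single bond, C9-O6 drops to a single bond and O2-C9 rises to a double bond.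

The forecaster reasoned that the bromine on C3 would draw density out of the alkene. The forecaster argued that partner A should be a weaker nucleophile than a simple alkene and that partner B should be only a moderate electrophile. The barrier was expected to exceed that of an unsubstituted alkene because of the bromine, and the fluorine should give a small acceleration. The forecaster expected the O8-O2 bond to be clearly stretched at the transition state. The H8-O6 contact was expected to be strong but not yet covalent, with H8 still largely bound to O8. The forecaster concluded that the transition state would be central because the peroxide bond should be moderately stretched, the proton should not yet have moved and the carbon-oxygen bonds should still be long.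

Now the barrier, the first quantity the question asks for. For the energies that follow, unless something else is named, barriers are counted from the complex of the two partners and given in free energy (harmonic, 1 atm), in the gas phase, at ωB97M-V/def2-TZVP//B3LYP-D3(BJ)/def2-SVP. Keeping the structures of the saddle point and of the minima on both sides as B3LYP-D3(BJ)/def2-SVP gave them, the barrier in free energy (harmonic, 1 atm) above the complex of the two partners in the gas phase is 20.0 kcal/mol at B3LYP-D3(BJ)/def2-SVP, 19.4 kcal/mol at B3LYP/6-31G(d), 22.5 kcal/mol at PBE0-D3(BJ)/def2-TZVP, 28.6 kcal/mol at ωB97X-D/def2-TZVP and 28.8 kcal/mol at ωB97M-V/def2-TZVP. The blind forecast of 18.5 kcal/mol for the barrier in free energy (harmonic, 1 atm) above the complex of the two partners at ωB97M-V/def2-TZVP//B3LYP-D3(BJ)/def2-SVP in the gas phase lies 10.3 kcal/mol under the calculated value. Past the saddle point the path runs on to the products, with a reaction energy of -54.7 kcal/mol at ωB97M-V/def2-TZVP//B3LYP-D3(BJ)/def2-SVP in the gas phase, in free energy (harmonic, 1 atm), between the minima at the two ends of the path.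

The geometry of the saddle point comes next, beginning with the bond that is cut. The optimised structure takes the peroxide link from O8-O2 measuring 1.42 Å at the reactant end of the path to O8-O2 measuring 1.84 Å at the transition state. The forecast of 1.85 Å for O8-O2 is 0.01 Å longer than the calculated value and counts as a hit. The moving hydrogen is the next thing to read, and here the saddle point has O8-H8 measuring 1.01 Å and H8-O6 measuring 1.61 Å. The forecast of 1.60 Å for H8-O6 is 0.01 Å shorter than the calculated value and counts as a hit. The two new bonds to O8 remain: C10-O8 at the transition state, 2.02 Å, is shorter than C3-O8, 2.16 Å.

Then the orbitals of the two partners. The gap from the HOMO of partner A to the LUMO of partner B at B3LYP-D3(BJ)/def2-SVP, 4.6 eV, is smaller than the gap from the HOMO of partner B to the LUMO of partner A at B3LYP-D3(BJ)/def2-SVP, 7.5 eV. The cost of reaching the saddle geometry is the next item. The electronic distortion energy of partner B at B3LYP-D3(BJ)/def2-SVP in the gas phase, 27.5 kcal/mol, is larger than that of partner A, 2.4 kcal/mol. Against it stands an electronic interaction energy of -18.2 kcal/mol between the two distorted partners at the transition state at B3LYP-D3(BJ)/def2-SVP in the gas phase.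

By bond order is meant the Wiberg bond order in the IAO basis, by charge the IAO charge, at B3LYP-D3(BJ)/def2-SVP. Partner A has given up 0.35 e of charge at the transition state, and partner B has taken up 0.35 e of charge at the transition state. On the oxygen that leaves O8, the calculation has a charge of -0.16 e on O2 at the reactant end of the path and a charge of -0.35 e on O2 at the transition state. At the carboxyl carbon the saddle point shows O2-C9 with a bond order of 1.31 and C9-O6 with a bond order of 1.55. Along the path the bonds change in one stage. Last comes the position of the saddle point on the path. On the breaking side, O8-O2 has made 48% of its change in bond order at the transition state, and O8-H8 has made 10% of its change in bond order. On the forming side, C10-O8 has made 35% of its change in bond order, C3-O8 has made 27% of its change in bond order and H8-O6 has made 14% of its change in bond order. On average the several forming and breaking bonds stand at 27% of their change in bond order. The blind forecast that the transition state would be central does not hold: the transition state is early.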